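`C/[N:3]=[C:5](\C)[O:6][c:9]1ccccc1C=O`

Take a look at the groups around the reacting atoms. N3 carries a methyl group, C5 carries a methyl group of its own, and C9 is a carbon of a benzene ring whose neighbouring ring carbon holds a formyl group. Here is the step as drawn: `C/[N:3]=[C:5](\C)[O:6][c:9]1ccccc1C=O>>C[N:3]([C:5](C)=[O:6])[c:9]1ccccc1C=O`. The step drawn here, read from left to right, is a Chapman rearrangement.

What do you have on the left? You have a chain of four labelled atoms: N3, C5, O6 and C9, in that order. N3 is doubly bonded to C5, and its only other neighbour is the methyl group. C5 has three neighbours: N3, its methyl group and O6. O6 is a bridge of two single bonds between C5 and the ring carbon C9. The formyl group stands on the ring carbon next to C9, and the other four ring carbons each carry a hydrogen atom.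

Which bonds have to change? Read the two sides against each other. On the right, C9 is bonded to N3, so C9-N3 forms. O6 is no longer attached to the ring, so C9-O6 breaks. O6-C5 rises to a double bond, and C5-N3 drops to a single bond.

Does the formyl group take part? As drawn, no bond to it changes, and the same goes for both methyl groups. Does the ring change its size? No: you count six carbons in it on both sides.

What is new on the right, then? You now have an amide group, with N3 bearing three carbon neighbours: its methyl group, C5 and the ring carbon C9. O6 is a carbonyl oxygen bonded to C5 alone, and you can count two carbonyl groups in this molecule where the left side has one.

Counted from the reactant at its lowest located minimum; in this class one molecule passes through the saddle point; all at B3LYP-D3(BJ)/def2-SVP, geometries and harmonic frequencies too, as an ideal gas at 298.15 K and 1 atm. A Gibbs free energy of activation adds to the electronic barrier the changes in zero-point energy, thermal enthalpy and, times minus the temperature, entropy. A correction of -0.6 kcal/mol leads from 31.9 kcal/mol in electronic energy to 31.3 kcal/mol in free energy. 127 reactions counted for the class: a median correction of -1.0 kcal/mol, four in five between -1.7 kcal/mol and -0.5 kcal/mol; here it lies inside that range. For a further reaction of the class: its electronic barrier less 1.0 kcal/mol, margin 0.7 kcal/mol: enough in at least four of five counted reactions. For this reaction the median correction gives 30.9 kcal/mol, the computed barrier 31.3 kcal/mol: a gap of 0.4 kcal/mol, inside the margin.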